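Question: for the rearrangement `N[C:8](N)=[CH:5]C[C:9](=O)[OH:2]>>N[C:8](N)([OH:2])[C@@H:5]1C[C:9]1=O`, follow the changing bonds along the computed path and state where the transition state lies, in which order the bonds change and how high the barrier is.

Answer. The bonds to be made are C9-C5 and C8-O2, and the bond to be broken is C9-O2. In the reactant `N[C:8](N)=[CH:5]C[C:9](=O)[OH:2]`, C9 is the carbon of the carboxylic acid group and O2 is the oxygen of its hydroxyl group. C5 is the alkene carbon that is linked to C9 through one methylene group, and C8 is the other alkene carbon, which carries both amino groups. In the product `N[C:8](N)([OH:2])[C@@H:5]1C[C:9]1=O`, C5, the methylene carbon and C9 make up a ring of three carbon atoms, and C9 keeps its carbonyl oxygen. The hydroxyl group now stands on C8, beside the two amino groups. C8-C5 drops to a single bond. The hydroxyl group thus moves from C9 to C8 while a ring closes at C5. The reacting atoms C9, C5, C8 and O2 form a ring of four atoms at the transition state.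

Three things are open. Where on the path does the transition state lie? Do the three bonds change as one, or one by one? How high is the barrier?

Two conventions come before any number. On the bonds, the bond orders are of Wiberg's kind, in the IAO basis. On the energies, energies are given in electronic energy at B3LYP-D3(BJ)/def2-SVP in the gas phase, unless something else is named, and a barrier is counted from the minimum at the reactant end of the path.

Start with the sequence, which concerns the two new bonds at the ends of the former alkene. The calculation finds that along the path C8-O2 lags behind C9-C5. For the ring-closing bond and the bond to the leaving hydroxyl group, both of which meet at C9, along the path C9-C5 changes before C9-O2.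

Now the top of the path. What to look at there is how tightly C9 is held by C5, and how O2 is shared between C9 and C8. In the optimised saddle-point structure, 58% into the stretch of the path in which the bonds change, the electronic energy at B3LYP-D3(BJ)/def2-SVP in the gas phase stands at 69.1 kcal/mol above the minimum at the reactant end of the path; C9-C5 is 1.55 Å long (bond order 0.81), C8-O2 is 1.97 Å long (0.34), C9-O2 is 1.85 Å long (0.42).

This settles the height. The path itself has a barrier in electronic energy above the minimum at the reactant end of the path at B3LYP-D3(BJ)/def2-SVP in the gas phase that comes to 69.1 kcal/mol. A single-point energy on the same geometries yields a barrier in electronic energy above the minimum at the reactant end of the path at ωB97M-V/def2-TZVP//B3LYP-D3(BJ)/def2-SVP in the gas phase that comes to 69.5 kcal/mol.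

What remains is the product end of the stretch. The things to check there are whether O2 has arrived at C8, what is left of its old bond to C9, and where the energy stands once the small ring is closed. Close to the end, 97% into the stretch of the path in which the bonds change, the electronic energy at B3LYP-D3(BJ)/def2-SVP in the gas phase stands at 53.5 kcal/mol above the minimum at the reactant end of the path; C9-C5 is 1.49 Å long (bond order 0.92), C8-O2 is 1.51 Å long (0.81), C9-O2 is 2.28 Å long (0.07).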